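The forecaster could see the two structures, the bonds that change, the level, the medium and what was asked of it; it could see no number of the calculation. The step in question is `Cl[C:2]([CH:6]=[C:5]=[O:3])=[O:10].CC(C)(C)C[CH:7]=[O:9]>>CC(C)(C)C[C@H:7]1[O:10][C:2](Cl)=[CH:6][C:5](=[O:3])[O:9]1`. The step drawn here, read from left to right, is a [4+2] cycloaddition of an alpha-oxoketene with a carbonyl compound to a 1,3-dioxin-4-one. Partner A is `[O:3]=[C:5]=[CH:6][C:2](=[O:10])Cl`, which bears C2, O3, C5, C6 and O10, and partner B is `CC(C)(C)C[CH:7]=[O:9]`, which bears C7 and O9.

What do the drawn structures say? Two bonds form: O10-C7 joins the acyl oxygen to the aldehyde carbon, and C5-O9 joins the ketene carbon to the aldehyde oxygen. C2-C6 rises to a double bond. O10-C2 drops to a single bond, C6-C5 drops to a single bond and C7-O9 drops to a single bond. The chlorine stays on C2, and the neopentyl group stays on C7. The drawn product holds a six-membered ring.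

What should the transition state look like from these structures alone? The forecaster reasoned that C5 would be the most electrophilic site in the system. It expected the aldehyde oxygen O9 to attack there, so C5-O9 should be far advanced at the transition state. The forecaster argued that the chlorine on C2 would make O10 a poor nucleophile. It thought the neopentyl group on C7 only weakly donating, and it expected O10-C7 to trail well behind. The forecaster concluded that one bond largely made and one still long would put the transition state midway, in a central position.

How high should the barrier be? The forecaster expected the chlorine to heighten the electrophilicity of C5 and to dampen the nucleophilicity of O10. It reasoned that these two effects and an unactivated aldehyde would fix the height.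

The calculation locates a transition state with a single imaginary frequency of 123i cm-1. The path ends with O10-C7 measuring 1.45 Å at the product end of the path, and the transition state has O10-C7 measuring 2.25 Å at the transition state. The forecast of 2.30 Å for O10-C7 is 0.05 Å longer than the calculated value and counts as a hit. The other new bond closes the path with C5-O9 measuring 1.39 Å at the product end of the path, and the optimised transition state shows C5-O9 measuring 1.86 Å at the transition state. As to the ketene carbon and its new partner, the forecast of 1.75 Å for C5-O9 is 0.11 Å shorter than the calculated value and counts as a hit.

Charges are IAO charges and bond orders are Wiberg bond orders in the IAO basis, at B3LYP-D3(BJ)/def2-SVP. How far have the two forming bonds come? The transition state carries a bond order of 0.13 for O10-C7 at the transition state and a bond order of 0.37 for C5-O9. O10-C7 has covered 14% of the way to its product bond order, and C5-O9 has covered 38% of the way to its product bond order. The two forming bonds have made 26% of their change in bond order on average. The blind forecast that the transition state would be central does not hold: the saddle point is early.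

What does the motion across the transition state look like? Of the stretching of the two forming bonds in the imaginary mode, C5-O9 makes up 69%. In the frame of partner A, the transition state carries a bond order of 1.24 for C2-C6 at the transition state, a bond order of 1.68 for O10-C2 and a bond order of 1.40 for C6-C5. The aldehyde unit of partner B carries a bond order of 1.65 for C7-O9.

Which way does charge move? Partner B brings the HOMO of partner B at -6.9 eV at B3LYP-D3(BJ)/def2-SVP, and partner A brings the LUMO of partner A at -2.4 eV at B3LYP-D3(BJ)/def2-SVP. Of the two orbital pairings, the gap from the HOMO of partner A to the LUMO of partner B at B3LYP-D3(BJ)/def2-SVP, 7.1 eV, is larger than the gap from the HOMO of partner B to the LUMO of partner A at B3LYP-D3(BJ)/def2-SVP, 4.5 eV. In the charges, partner B has given up 0.21 e of charge at the transition state, and partner A has taken up 0.21 e of charge at the transition state. The aldehyde oxygen appears as O9 with a charge of -0.41 e at the reactant end of the path and then as O9 with a charge of -0.33 e at the transition state.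

What remains is the energy of the step. Energies are given in electronic energy at ωB97M-V/def2-TZVP//B3LYP-D3(BJ)/def2-SVP in the gas phase, unless something else is named, and a barrier is counted from the separated molecules. From one side of the reaction to the other, the calculation gives a reaction energy of -23.3 kcal/mol in electronic energy between the separate, relaxed molecules of the two sides at ωB97M-V/def2-TZVP//B3LYP-D3(BJ)/def2-SVP in the gas phase. That leaves the climb to the transition state. On the geometries optimised at B3LYP-D3(BJ)/def2-SVP, the saddle point's and those of the minima on both sides, the barrier in electronic energy above the separated molecules in the gas phase comes to 2.7 kcal/mol at M06-2X/6-311+G(d,p), 3.1 kcal/mol at ωB97X-D/6-311+G(d,p) and 2.1 kcal/mol at ωB97M-V/def2-TZVP. The blind forecast of 15.0 kcal/mol for the barrier in electronic energy above the separated molecules at ωB97M-V/def2-TZVP//B3LYP-D3(BJ)/def2-SVP in the gas phase lies 12.9 kcal/mol over the calculated value.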